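`COCC[C@@:1]1([O:2]C)[N:5]=[N:7]1`

On C1 of the reactant sit a methoxy group, bonded through O2, and a chain of two methylene groups that ends in a second methoxy group; the two remaining bonds of C1 go to N5 and N7, which close a three-membered ring: `COCC[C@@:1]1([O:2]C)[N:5]=[N:7]1>>COCC[C:1][O:2]C.[N:5]#[N:7]`. The step drawn here, read from left to right, is a loss of dinitrogen from a diazirine to a carbene. C1 is bonded to four atoms on the left of the arrow. The ring carries its double bond between N5 and N7. C1-N5 breaks and C1-N7 breaks, the ring opens, and N5 and N7 leave as dinitrogen, in which N5-N7 is a triple bond. On the right of the arrow C1 is bonded to two atoms, O2 and the methylene carbon of the chain. Neither product carries a formal charge as drawn. A solvent model enters by single points alone, on the geometries optimised in the gas phase; one level serves throughout, B3LYP-D3(BJ)/def2-SVP, and the energies are electronic; as its zero a barrier has the reactant at its lowest located minimum. In a conductor-like polarizable continuum model of acetonitrile this step's barrier is 28.6 kcal/mol; in the SMD (solvation model based on density) continuum model of acetonitrile it is 28.8 kcal/mol; the shift with the change of model is +0.2 kcal/mol. Among the steps counted for the class, 105 in all, the median shift of the barrier is +0.6 kcal/mol; eight of ten lie between +0.1 kcal/mol and +1.0 kcal/mol; this step belongs to those counted and lies within that span. When a further step of the class is taken up, the estimate of the barrier in the SMD model of acetonitrile is the value in the conductor-like model of acetonitrile plus 0.6 kcal/mol; the margin that goes with the estimate is 0.5 kcal/mol, the farthest that the span runs from its median; no error of a continuum model is in that margin, only the spread of the shift; at 0.5 kcal/mol the margin is over half of the median's 0.6 kcal/mol: the rule says which way the barrier shifts rather than how far. This step's barrier by the rule is 28.6 kcal/mol plus 0.6 kcal/mol, which is 29.2 kcal/mol; computed in the SMD model of acetonitrile, the barrier is 28.8 kcal/mol, and that leaves 0.4 kcal/mol, inside the margin; with nothing added the gap would be 0.2 kcal/mol: on this step the rule does worse than leaving the barrier as it is.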